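Bonds to make, read off `C=C/[CH:9]=[N+:5](/C)[O-:4].C[C:8](C)=[CH:6]C(F)(F)F>>C=C[C@@H:9]1[N:5](C)[O:4][C:8](C)(C)[C@H:6]1C(F)(F)F`: C9-C6 and O4-C8. Two bonds form, and a five-membered ring closes through C9, N5, O4, C8 and C6. C9-N5 drops to a single bond, and C6-C8 drops to a single bond.

As drawn, from left to right, this step is a 1,3-dipolar cycloaddition of a nitrone to an alkene.

Reading the partners: C9 and O4 are the two ends of the nitrone, with N5 in the middle, carrying its methyl group. C9 also carries the vinyl group. C6 and C8 are the two ends of the alkene's double bond, with the trifluoromethyl group on C6 and two methyl groups on C8. C9 pairs with C6, and O4 pairs with C8. The nitrone brings a formal plus on N5 and a formal minus on O4, and the product carries neither. The saddle point in question is the endo one, with the trifluoromethyl group as the reference, and its reacting atoms form a ring of five atoms.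

So what is "the barrier" of this one saddle point? How high does it come out, and what happens to that number when the same structures go to other levels? How far does each level shift it from the level the geometries came from?

Ground rule for these notes: energies are given in electronic energy at ωB97M-V/def2-TZVP//B3LYP-D3(BJ)/def2-SVP in the gas phase and a barrier is counted from the separated molecules, unless something else is named. For this endo saddle point the calculation finds a barrier of 11.9 kcal/mol above the separated molecules, in electronic energy at ωB97M-V/def2-TZVP//B3LYP-D3(BJ)/def2-SVP in the gas phase.

Now the level, with the geometries left untouched. One set of structures, the saddle point and the minima on both sides as optimised at B3LYP-D3(BJ)/def2-SVP, gives a barrier in electronic energy above the separated molecules in the gas phase of 7.2 kcal/mol at B3LYP-D3(BJ)/def2-SVP, 14.9 kcal/mol at B3LYP-D3(BJ)/def2-TZVP, 6.1 kcal/mol at PBE0-D3(BJ)/def2-SVP, 15.6 kcal/mol at ωB97X-D/def2-TZVP and 11.9 kcal/mol at ωB97M-V/def2-TZVP.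

Next, each one against the geometry's own level. For the same functional on the other basis set, set against B3LYP-D3(BJ)/def2-SVP, B3LYP-D3(BJ)/def2-TZVP//B3LYP-D3(BJ)/def2-SVP raises the barrier, counted from the separated molecules, by 7.7 kcal/mol; both barriers are in electronic energy in the gas phase. For another functional on the same basis set, set against B3LYP-D3(BJ)/def2-SVP, PBE0-D3(BJ)/def2-SVP//B3LYP-D3(BJ)/def2-SVP lowers the barrier, counted from the separated molecules, by 1.1 kcal/mol; both barriers are in electronic energy in the gas phase. With functional and basis set both changed, set against B3LYP-D3(BJ)/def2-SVP, ωB97X-D/def2-TZVP//B3LYP-D3(BJ)/def2-SVP raises the barrier, counted from the separated molecules, by 8.4 kcal/mol; both barriers are in electronic energy in the gas phase.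

Where does the step lead? The step shows a reaction energy that comes to -11.3 kcal/mol between the minima at the two ends of the path, in electronic energy at B3LYP-D3(BJ)/def2-SVP in the gas phase. The path ends on a reaction energy that comes to -19.7 kcal/mol between the minima at the two ends of the path, in electronic energy at ωB97M-V/def2-TZVP//B3LYP-D3(BJ)/def2-SVP in the gas phase.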